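What the forecaster could see was the pair of drawn structures, the list of bonds that change, and the method that would be applied. What it could not see was any energy, any distance or any bond order from the calculation. The structures themselves say a good deal. Partner A is `N#C[C:6]1=[CH:5][CH:3]=[CH:4]C1`, which bears C3, C4, C5 and C6, and partner B is `C[CH:2]=[O:9]`, which bears C2 and O9. The first molecule is a five-membered carbon ring with two conjugated double bonds, and the cyano group sits on C6, one end of that four-carbon unit. The second is an aldehyde with a methyl group on its carbonyl carbon. In the product `C[C@@H:2]1[O:9][C@H:4]2[CH:3]=[CH:5][C@:6]1(C#N)C2` the bond C6-C2 forms and the bond C4-O9 forms. C5-C3 rises to a double bond, and C6-C5, C3-C4 and C2-O9 drop to single bonds. The reacting atoms make up a ring of six at the saddle point, and the path treated is the exo one.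

The forecaster reasoned that the cyano group on C6 withdraws electron density from the four-carbon unit. It reasoned that the oxygen lone pairs of the aldehyde would therefore act as the nucleophilic side, and that C4 would be the electrophilic site. The forecaster expected the carbon-oxygen contact to be the tighter of the two at the saddle point, since negative charge gathering at C6 was thought to be stabilised by the cyano group. The carbon-carbon contact was accordingly expected to be the more stretched one, with both distances expected to stand well beyond their final values. On the energy, the forecaster argued that a carbonyl group is a poor two-atom component in either electronic sense. It reasoned that the aldehyde would give up its pi bond for a bicyclic ether, and that joining two molecules should add an entropic cost in free energy. From these points the forecaster inferred a high barrier. As to position along the path, the forecaster pictured a saddle point that would lie midway between the two ends.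

The geometry comes before the energy. In the optimised saddle point the carbon-carbon contact appears as a C6-C2 distance of 2.09 Å at the transition state, against a C6-C2 distance of 1.59 Å at the product end of the path. The blind forecast of 2.32 Å for C6-C2 at the transition state is 0.23 Å longer than the calculated value. The contact to oxygen is found as a C4-O9 distance of 1.90 Å, and the path ends with a C4-O9 distance of 1.45 Å at the product end of the path. For this second distance, the blind forecast of 2.10 Å for C4-O9 at the transition state is 0.20 Å longer than the calculated value.

Distances to carbon and to oxygen are on different scales, and bond orders offer a common one. Throughout, by bond order is meant the Wiberg bond order in the IAO basis, by charge the IAO charge, at B3LYP-D3(BJ)/def2-SVP. On that scale the bond order of C6-C2 at the transition state, 0.44, and that of C4-O9, 0.44, are about the same. Within the ring of partner A the calculation finds a bond order of 1.55 for C5-C3 at the transition state, and the carbonyl group of partner B retains a bond order of 1.37 for C2-O9. Expressed as progress, on average the two forming bonds stand at 48% of their change in bond order, and the computed index is a synchronicity of 0.99 at the transition state. On the place of the saddle point along the path, the blind forecast that the transition state would be central holds: this is a central transition state.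

The energy remains. As a convention, energies are given in free energy (harmonic, 1 M) at ωB97M-V/def2-TZVP//B3LYP-D3(BJ)/def2-SVP in the gas phase, unless something else is named, and a barrier is counted from the separated molecules. The cycloaddition ends with a reaction energy of 8.5 kcal/mol in free energy (harmonic, 1 M) between the separate, relaxed molecules of the two sides at ωB97M-V/def2-TZVP//B3LYP-D3(BJ)/def2-SVP in the gas phase. The climb to the saddle point comes out as a barrier of 36.7 kcal/mol in free energy (harmonic, 1 M) above the separated molecules at ωB97M-V/def2-TZVP//B3LYP-D3(BJ)/def2-SVP in the gas phase. Set against that figure, the blind forecast of 30.0 kcal/mol for the barrier in free energy (harmonic, 1 M) above the separated molecules at ωB97M-V/def2-TZVP//B3LYP-D3(BJ)/def2-SVP in the gas phase lies 6.7 kcal/mol under the calculated value.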